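`O=[S:9]1(=O)[CH2:1][CH:10]=[CH:4][CH:6]=[C:8](C2OCCO2)[CH2:3]1`

Start with what sits on the reacting atoms, as you can read it from the drawing. S9 carries two oxygens and is bonded to two methylene carbons, C1 and C3. C3 is bonded to C8, and C8 carries the dioxolane ring. C1 is bonded to C10, and C10 bears a hydrogen. Count around and you have a ring of seven atoms with one sulfur in it. Here is the step as drawn: `O=[S:9]1(=O)[CH2:1][CH:10]=[CH:4][CH:6]=[C:8](C2OCCO2)[CH2:3]1>>O=[S:9]=O.C1COC([C:8](/[CH:6]=[CH:4]\[CH:10]=[CH2:1])=[CH2:3])O1`. The step drawn here, read from left to right, is a cheletropic loss of sulfur dioxide from a 2,7-dihydrothiepine 1,1-dioxide to a hexa-1,3,5-triene whose middle double bond is cis along the chain. You can read the bond changes off the two sides. C1-S9 and C3-S9 break. C1-C10, C4-C6 and C8-C3 rise to double bonds, while C10-C4 and C6-C8 drop to single bonds.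

From the structures alone, what would you expect? Let me give you the thoughts of a forecaster who saw no numbers. The forecaster argued that the ring should give up both weak carbon-sulfur bonds at once, and it guessed a barrier from that. The forecaster expected C3-S9 to go first because C8 carries the dioxolane group. It reasoned that stretching C3-S9 would place incipient allylic character on the substituted end of the chain. It reasoned that C1-S9 would have no such incentive. The forecaster pictured both bonds cleaving in one continuous motion, with no intermediate and no hidden second stage. The forecaster expected a central transition state because it assumed the triene to be largely prepared in the ring.

Now walk the path from the reactant end. For everything that comes, the level is B3LYP-D3(BJ)/def2-SVP in the gas phase and the energies are given in electronic energy, unless something else is named; a barrier is counted from the minimum at the reactant end of the path. Also, the bond orders are of Wiberg's kind, in the IAO basis. Keep your eye on C1-S9 and C3-S9. 26% into the stretch of the path in which the bonds change, the electronic energy at B3LYP-D3(BJ)/def2-SVP in the gas phase stands at 13.4 kcal/mol above the minimum at the reactant end of the path; C1-S9 is 2.21 Å long (bond order 0.48), C3-S9 is 1.96 Å long (0.63).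

Where does the transition state lie? The transition state comes at 54% of the stretch of the path in which the bonds change. The blind forecast that the transition state would be central does not hold: judged by how far the bond changes have come at the transition state, 65% on average (under 40% early, over 60% late), the transition state is late; the per cent of the stretch says where it lies on the way, which is another measure.

How high is it? The calculation gives a barrier in electronic energy above the minimum at the reactant end of the path at ωB97M-V/def2-TZVP//B3LYP-D3(BJ)/def2-SVP in the gas phase that comes to 36.6 kcal/mol. The path itself has a barrier in electronic energy above the minimum at the reactant end of the path at B3LYP-D3(BJ)/def2-SVP in the gas phase that comes to 20.0 kcal/mol. The blind forecast of 30.0 kcal/mol for the barrier in electronic energy above the minimum at the reactant end of the path at B3LYP-D3(BJ)/def2-SVP in the gas phase lies 10.0 kcal/mol over the calculated value.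

And what of the sequence of the two carbon-sulfur bonds? C1-S9 reaches half of its change at 38% of the stretch of the path in which the bonds change. C3-S9 reaches half of its change at 49% of that stretch. The blind forecast that C3-S9 would change before C1-S9 along the path has the numbers leaning against it: they put C1-S9 ahead, though not by enough on every measure for a firm call. The forecast that the path would run in one stage holds: the path has a single stage.

Look again at C1-S9 and C3-S9 on the far side of the saddle. 74% into the stretch of the path in which the bonds change, the electronic energy at B3LYP-D3(BJ)/def2-SVP in the gas phase stands at 18.1 kcal/mol above the minimum at the reactant end of the path; C1-S9 is 2.68 Å long (bond order 0.09), C3-S9 is 2.46 Å long (0.18). The point at 74% of that stretch is not the path's end: its energy stands 5.4 kcal/mol above the minimum at the product end of the path. The whole step carries a reaction energy in electronic energy between the minima at the two ends of the path at B3LYP-D3(BJ)/def2-SVP in the gas phase that comes to 12.7 kcal/mol. With the geometries unchanged, a better level, ωB97M-V/def2-TZVP, gives this step a reaction energy of +24.6 kcal/mol.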